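Which bonds have to be made and broken in `CO[C:3]1=[N:4][C@@H:7](c2c(F)c(F)c(F)c(F)c2F)[CH2:6]1>>CO[C:3](/[N:4]=[CH:7]/c1c(F)c(F)c(F)c(F)c1F)=[CH2:6]`? C6-C7 breaks. No new bond joins two atoms that were apart. C6-C3 rises to a double bond. N4-C7 rises to a double bond. C3-N4 drops to a single bond.

What does the starting structure look like? The reactant is a four-membered ring. Its ring atoms are C3, N4, C7 and C6, and the one double bond of the ring lies between C3 and N4. C3 carries a methoxy group, C7 carries one hydrogen and a pentafluorophenyl ring, and C6 is a methylene carbon. All four ring bonds stand among those that change, so the whole ring takes part.

What comes out? The product is an open chain. Its methylene end C6 is doubly bonded to C3, C3 keeps the methoxy group and is singly bonded to N4, N4 is doubly bonded to C7, and C7 keeps the pentafluorophenyl ring. Reactant and product are isomers: every atom is kept, and no hydrogen changes its place.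

What becomes of the stereocentre? C7 has four different neighbours in the reactant. In the product it is a carbon of a double bond and the stereocentre is gone, and the drawing places C3 and the pentafluorophenyl ring trans across N4-C7.

What does the bond count say? Leaving the aryl ring aside, the reactant has one ring and one double bond, and the product has no ring and two double bonds. One carbon-carbon single bond is given up for one further double bond.

What does it cost to break C6-C7 on the way from the ring to the open chain?

Each number in a solvent rests on single points at the gas-phase geometries, in electronic energy at B3LYP-D3(BJ)/def2-SVP, and is set against the gas phase; the barrier is counted from the minimum at the reactant end of the path; up to 0.5 kcal/mol counts as about the same. In the calculation, the ring opening has a barrier of 31.9 kcal/mol in the gas phase.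

With the conductor-like model, acetonitrile raises the barrier by 0.5 kcal/mol; toluene raises it by 0.3 kcal/mol: both count as about the same as in the gas phase. With SMD, acetonitrile raises the barrier by 1.2 kcal/mol; toluene raises it by 0.8 kcal/mol. Between the conductor-like model and SMD the barrier differs most for acetonitrile: by 0.7 kcal/mol, SMD's being the higher.

The charges are IAO charges. The labelled atoms are the ring atoms C3, N4, C7 and C6 as drawn, where C6-C7 breaks, C6-C3 and N4-C7 gain double-bond character, and C3-N4 drops to a single bond. Signs aside, the labelled atoms bear about as much charge at the transition state as at the reactant end of the path. Take 100 steps computed alike whose labelled atoms bear about as much charge, signs aside, at the transition state: acetonitrile in the conductor-like model lowers the barrier in 46 of them, leaves it about the same in 36 and raises it in 18; this step is among the 36 with about the same barrier; in SMD acetonitrile raises this step's barrier.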